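`c1ccc([N-:7][N+:2]#[CH:1])cc1.C1CC1[CH:6]=[CH2:4]`

On one set of geometries for a single step, what does each level of theory make of its barrier and of its reaction energy?

At the saddle point the reacting atoms form a ring of five, C1, N2, N7, C6 and C4, in the reaction `c1ccc([N-:7][N+:2]#[CH:1])cc1.C1CC1[CH:6]=[CH2:4]>>c1ccc([N:7]2[N:2]=[CH:1][CH2:4][C@@H:6]2C2CC2)cc1`. On the left, the phenyl group stands on N7, which carries the formal negative charge. N7 is bonded to N2, which carries the formal positive charge, and N2 is joined by a triple bond to C1, a carbon with one hydrogen. The second molecule is an alkene: C6 bears the cyclopropyl group and C4 is its methylene end. Two bonds form, C1-C4 and N7-C6. C4-C6 drops to a single bond, and C1-N2, drawn triple on the left, is drawn double on the right. The product holds these atoms in a five-membered ring, with the phenyl group on N7 and the cyclopropyl group on C6, now a stereocentre, and its formal charges are gone.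

The step drawn here, read from left to right, is a 1,3-dipolar cycloaddition of a nitrile imine to an alkene.

The saddle point and the minima on both sides were optimised at B3LYP-D3(BJ)/def2-SVP in gas phase, and every other level in this answer is a single point on those structures. Two questions stay open. What does going from the geometry's own level to each other level do to the barrier? And what barrier and what reaction energy stand at each level?

For the energies that now come, the level is B3LYP-D3(BJ)/def2-SVP in the gas phase, the energies are given in electronic energy and a barrier is counted from the separated molecules, unless something else is named.

Three single points answer the first question, taken one level after another. In electronic energy in the gas phase, the change from B3LYP-D3(BJ)/def2-SVP to B3LYP/6-31G(d)//B3LYP-D3(BJ)/def2-SVP raises the barrier, counted from the separated molecules, by 5.6 kcal/mol. For the second single point, in electronic energy in the gas phase, the change from B3LYP-D3(BJ)/def2-SVP to M06-2X/6-31G(d)//B3LYP-D3(BJ)/def2-SVP raises the barrier, counted from the separated molecules, by 2.3 kcal/mol. For the third, in electronic energy in the gas phase, the change from B3LYP-D3(BJ)/def2-SVP to ωB97M-V/def2-TZVP//B3LYP-D3(BJ)/def2-SVP raises the barrier, counted from the separated molecules, by 3.9 kcal/mol.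

Now the barriers themselves, beginning at the geometry's own level, where the calculation yields a barrier that comes to 2.2 kcal/mol above the separated molecules, in electronic energy at B3LYP-D3(BJ)/def2-SVP in the gas phase. The first single point gives the step a barrier that comes to 7.8 kcal/mol above the separated molecules, in electronic energy at B3LYP/6-31G(d)//B3LYP-D3(BJ)/def2-SVP in the gas phase. The second assigns it a barrier that comes to 4.5 kcal/mol above the separated molecules, in electronic energy at M06-2X/6-31G(d)//B3LYP-D3(BJ)/def2-SVP in the gas phase. The third closes the series with a barrier that comes to 6.1 kcal/mol above the separated molecules, in electronic energy at ωB97M-V/def2-TZVP//B3LYP-D3(BJ)/def2-SVP in the gas phase.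

The reaction energies come in the same order of levels. The optimised structures themselves give a reaction energy that comes to -64.4 kcal/mol between the separate, relaxed molecules of the two sides, in electronic energy at B3LYP-D3(BJ)/def2-SVP in the gas phase. The first single point gives a reaction energy that comes to -57.4 kcal/mol between the separate, relaxed molecules of the two sides, in electronic energy at B3LYP/6-31G(d)//B3LYP-D3(BJ)/def2-SVP in the gas phase. The second assigns the step a reaction energy that comes to -72.5 kcal/mol between the separate, relaxed molecules of the two sides, in electronic energy at M06-2X/6-31G(d)//B3LYP-D3(BJ)/def2-SVP in the gas phase. The third closes the series with a reaction energy that comes to -69.0 kcal/mol between the separate, relaxed molecules of the two sides, in electronic energy at ωB97M-V/def2-TZVP//B3LYP-D3(BJ)/def2-SVP in the gas phase.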